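`C=[C:7]=[CH2:4].N[CH2:8][CH2:2]O`

The six atoms C7, C4, H2, C2, C8 and H8, in that order, make up the ring of reacting atoms at the saddle point of the reaction `C=[C:7]=[CH2:4].N[CH2:8][CH2:2]O>>C=[CH:7][CH3:4].N/[CH:8]=[CH:2]\O`. In this step two carbon-hydrogen bonds form, two carbon-hydrogen bonds break, a carbon-carbon single bond becomes a double bond and a carbon-carbon double bond becomes a single bond; the steps of its class, steps that start from two molecules, taken from a public data set and computed anew, all share this pattern of bonds between the same elements. For the class it counts which bonds change and which of them share an atom, nothing else in the molecules; no member has more than 10 non-hydrogen atoms. Allene, `C=[C:7]=[CH2:4]`, is the hydrocarbon partner: its central carbon C7 is doubly bonded to the methylene end C4 and to the other methylene end, and it carries no hydrogen. Ethanolamine, `N[CH2:8][CH2:2]O`, is the other partner, a saturated two-carbon chain in which C8 bears the amino group and C2 the hydroxyl group, each of these carbons with two hydrogens. Of these hydrogens, H2 on C2 and H8 on C8 are the two that change carbon. The H2-C2 and H8-C8 bonds break, and the C4-H2 and C7-H8 bonds form, each on an allene carbon. C2-C8 rises to a double bond and C4-C7 drops to a single bond. Propene, `C=[CH:7][CH3:4]`, now has a methyl carbon at C4 and a hydrogen, H8, on C7. The enol `N/[CH:8]=[CH:2]\O`, aminoethenol, has one hydrogen on each of C2 and C8 across the new double bond, with the amino group on C8 and the hydroxyl group on C2 drawn cis. Both barriers count from the separated molecules, at B3LYP-D3(BJ)/def2-SVP in the gas phase, with geometries and harmonic frequencies of that level; in this class two molecules meet at the saddle point. Zero-point energy is what a molecule's vibrations keep at absolute zero; a barrier takes in its change from starting point to saddle point. A correction of -3.1 kcal/mol leads from this step's barrier of 40.1 kcal/mol in electronic energy to 37.0 kcal/mol with zero-point energy. 74 steps of the class are counted: their median correction is -3.3 kcal/mol, and four of five run from -4.0 kcal/mol to -2.7 kcal/mol; this step's correction lies inside that range. An estimate for a further step of the class: its electronic barrier with 3.3 kcal/mol taken off, give or take 0.7 kcal/mol; at least four counted steps in five bear that out. On this step the rule predicts 36.8 kcal/mol, the calculation finds 37.0 kcal/mol, 0.2 kcal/mol away, inside the margin. With the geometries unchanged, a better level, ωB97M-V/def2-TZVP, gives this step an electronic barrier of 50.8 kcal/mol.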